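`C/[CH:3]=[CH:2]/[CH:6]=[CH:9]/C.CCOC(=O)[C:5]#[CH:7]`

Start with the ring: at the saddle point six reacting atoms, C3, C2, C6, C9, C5 and C7, form a ring of six, and the step as drawn is `C/[CH:3]=[CH:2]/[CH:6]=[CH:9]/C.CCOC(=O)[C:5]#[CH:7]>>CCOC(=O)[C:5]1=[CH:7][C@@H:3](C)[CH:2]=[CH:6][C@H:9]1C`. Reading the two sides: C3 and C9 are the methyl-bearing ends of the chain of four carbons, C5 carries the ethyl ester group, and C7 carries a hydrogen. C3-C7 forms. C9-C5 forms. C2-C6 rises to a double bond. C3-C2 drops to a single bond, and C6-C9 drops to a single bond as well. C7-C5 is a triple bond on the left and a double bond on the right. The product has a ring of six carbons, with the ester group on C5 and a methyl group on each of C3 and C9.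

As drawn, from left to right, this step is a Diels-Alder reaction with an alkyne as the dienophile. Turning an acyl group about its bond to the alkyne carbon can give more than one saddle point, and this record holds one, so its barrier is not shown to be the lowest; in a check of twelve reactions of ester and ketone alkynes (b3lyp-d3bj with def2-svp, three starts each, one group turned) two or three were found, the next about as high as the lowest on ten.

The saddle point and the minima on both sides were optimised at B3LYP-D3(BJ)/def2-SVP, and the other two levels in these notes are single points on those structures. How high is the saddle point at the level that found it? What do the other two levels give? And how far apart do those numbers lie?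

For these notes, unless the sentence names something else, read every energy as electronic energy at B3LYP-D3(BJ)/def2-SVP in the gas phase and every barrier as measured from the separated molecules. The optimised structures give a barrier of 10.9 kcal/mol above the separated molecules, in electronic energy at B3LYP-D3(BJ)/def2-SVP in the gas phase. Next comes a barrier of 11.6 kcal/mol above the separated molecules, in electronic energy at PBE0-D3(BJ)/def2-TZVP//B3LYP-D3(BJ)/def2-SVP in the gas phase. The third level in line puts the step at a barrier of 17.5 kcal/mol above the separated molecules, in electronic energy at ωB97M-V/def2-TZVP//B3LYP-D3(BJ)/def2-SVP in the gas phase.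

Now the product end of the path, in the same order of levels. The starting point is a reaction energy of -68.8 kcal/mol between the separate, relaxed molecules of the two sides, in electronic energy at B3LYP-D3(BJ)/def2-SVP in the gas phase. The second entry is a reaction energy of -71.3 kcal/mol between the separate, relaxed molecules of the two sides, in electronic energy at PBE0-D3(BJ)/def2-TZVP//B3LYP-D3(BJ)/def2-SVP in the gas phase. The third entry is a reaction energy of -67.3 kcal/mol between the separate, relaxed molecules of the two sides, in electronic energy at ωB97M-V/def2-TZVP//B3LYP-D3(BJ)/def2-SVP in the gas phase.

Back to the saddle point for the differences, each taken against the level that produced the structures. Going from B3LYP-D3(BJ)/def2-SVP to PBE0-D3(BJ)/def2-TZVP//B3LYP-D3(BJ)/def2-SVP, in electronic energy in the gas phase, moves the barrier, counted from the separated molecules, by 0.7 kcal/mol: the two values count as about the same. Going from B3LYP-D3(BJ)/def2-SVP to ωB97M-V/def2-TZVP//B3LYP-D3(BJ)/def2-SVP, in electronic energy in the gas phase, raises the barrier, counted from the separated molecules, by 6.6 kcal/mol.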